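The step in question is this one: `Cc1nc(c(C)nc1CSc1s[c:1]([c:2](C)n1)[CH2:7])C.[CH2:4]=[CH:6]C(=O)OC>>n1c(C)c(nc(C)c1C)CSc1s[c:1]([CH2:7][CH2:4][CH:6]C(OC)=O)[c:2](C)n1`.

The forecaster thought at once of the radical at C7. It reasoned that C7 would attack the terminal carbon C4 of the methyl acrylate, and that a new radical would appear at C6 beside the ester group. The forecaster concluded that one delocalised radical would be exchanged for another, while a pi bond would give way to a stronger sigma bond.

The change drawn is an attack of a carbon radical on an alkene with an acceptor group.

How reactive should the attacking radical be? The forecaster judged C7 to be benzylic in character, with its spin spread over C1, C2 and the ring sulfur and nitrogen, though it was mistaken about C1 and the nitrogen: within the ring, resonance puts the spin mainly on C2 and the carbon between sulfur and nitrogen. It reasoned that such a radical would be fairly stabilised and much less reactive than a simple alkyl radical. The forecaster expected a modest polar match with the alkene, whose ester group should lower the acceptor orbital and stabilise the developing radical at C6. It reasoned that a primary centre at C7 would meet little cost at an unhindered terminal carbon.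

How high should the barrier stand? The forecaster expected a moderately exothermic step. It reasoned that the delocalisation of the attacking radical would be lost, and that the ester-stabilised radical would recover only part of it. The barrier should stand clearly above that of an unstabilised alkyl radical. The forecaster also reasoned that the partners would have to give up dispersion contact in order to reorganise, and that this would push the value up.

How far apart should C7 and C4 stand at the transition state? The forecaster expected an early to middling transition state with the forming bond still long. It reasoned that the stabilised radical would push this slightly later than for reactive alkyl radicals.

Structures and energies were produced by a neural network potential named OrbMol v2. Values are gas-phase electronic energy, measured from the partners' complex.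

What the step costs comes up now. The calculation finds an 11.6 kcal/mol barrier. The blind guess of 11.0 kcal/mol for the barrier came out 0.6 kcal/mol too low. The barrier counts from a single conformer and arrangement of the partners, and a lower one is not ruled out.

The balance of the step stands at a reaction energy of -10.4 kcal/mol between the path's two minima.

Then the geometry. As drawn, one bond forms, C7-C4. C4 is the terminal carbon of the methyl acrylate, and C6 is its neighbour bearing the ester group. C7 is the methylene carbon on C1 of the ring, and C2, the ring neighbour of C1, bears a methyl group.

The alkene bond of the methyl acrylate shows C4-C6 of length 1.32 Å at the reactant end, C4-C6 at 1.37 Å at the transition state and C4-C6 at 1.48 Å at the path's product end.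

On the substrate, the exocyclic bond has C1-C7 measuring 1.37 Å in the path's first minimum, C1-C7 at 1.41 Å in the transition structure and C1-C7 at 1.50 Å at the end of the path. The ring bond beside it has C2-C1 measuring 1.42 Å at the start of the path, C2-C1 at 1.39 Å at the transition state and C2-C1 at 1.36 Å at the path's end.

Now the new bond. The optimised structures have C7-C4 of length 1.55 Å at the end of the path and C7-C4 at 2.13 Å at the transition state. The forecast of 2.27 Å for C7-C4 proved 0.14 Å too long. The potential was fitted to ωB97M-V in def2-TZVPD.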